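Let us put the two partners on the board and read them as drawn. On the left we have `Fc1ccc([C:2]([CH:4]=[CH2:7])=[CH2:8])cc1`, a chain of four carbons, C8, C2, C4 and C7, with double bonds C2-C8 and C7-C4. C2 bears a phenyl ring with fluorine at the position opposite the chain. C8 and C7 are the two methylene ends, and C4 carries one hydrogen. On the right we have `O=[N+]([O-])[C:6]#[C:3]C(F)(F)F`, two carbons joined by the triple bond C3-C6. C6 bears the nitro group, and C3 bears the trifluoromethyl group. The two methylene ends differ: C8 is bonded to the aryl-bearing carbon, while C7 is bonded to C4. The two alkyne carbons differ as well. Each end can meet either alkyne carbon, and that gives us a fork with two paths.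

One branch is the meta path: `Fc1ccc([C:2]([CH:4]=[CH2:7])=[CH2:8])cc1.O=[N+]([O-])[C:6]#[C:3]C(F)(F)F>>O=[N+]([O-])[C:6]1=[C:3](C(F)(F)F)[CH2:7][CH:4]=[C:2](c2ccc(F)cc2)[CH2:8]1`. Here C7-C3 and C8-C6 form. The other branch is the para path: `Fc1ccc([C:2]([CH:4]=[CH2:7])=[CH2:8])cc1.O=[N+]([O-])[C:6]#[C:3]C(F)(F)F>>O=[N+]([O-])[C:6]1=[C:3](C(F)(F)F)[CH2:8][C:2](c2ccc(F)cc2)=[CH:4][CH2:7]1`. Here C7-C6 and C8-C3 form. On both branches C7-C4 and C2-C8 drop to a single bond, C3-C6 drops to a double bond, and C4-C2 rises to a double bond. Each product has a six-membered ring. The names count the ring carbons between C2 and C6: C8 alone lies between them in the meta product, and two carbons lie between them on either side in the para product.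

What should tell the two branches apart? The forecaster reasoned that the aryl group on C2 would make C8 the leading diene carbon. The forecaster thought that the nitro group would leave C3 as the most electrophilic alkyne carbon. The forecaster judged that the trifluoromethyl group on C3 would add to that, which is probably mistaken, since such a group tends to direct nucleophiles to the far carbon, here C6. The forecaster argued that the meta path would pair C8 with C6 in a charge mismatch. The forecaster expected that the para path would have the lower barrier because it would pair C8 with C3.

For what comes next, the level is ωB97M-V/def2-TZVP//B3LYP-D3(BJ)/def2-SVP in the gas phase, the energies are given in electronic energy and a barrier is counted from the separated molecules, unless something else is named. The blind forecast that the para path would have the lower barrier does not hold: the barrier in electronic energy above the separated molecules at ωB97M-V/def2-TZVP//B3LYP-D3(BJ)/def2-SVP in the gas phase on the para path, 7.0 kcal/mol, and that on the meta path, 6.6 kcal/mol, are about the same. The barrier in electronic energy above the separated molecules at ωB97M-V/def2-TZVP//B3LYP-D3(BJ)/def2-SVP in the gas phase of the meta path and that of the para path lie 0.4 kcal/mol apart, which counts as about the same. The meta path and the para path lie too close to name a winner.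

Let us now walk up to each saddle point. On both branches the reacting atoms form a ring of six atoms. We need one definition for the bonds and atoms we are about to discuss: by bond order is meant the Wiberg bond order in the IAO basis, by charge the IAO charge, at B3LYP-D3(BJ)/def2-SVP. The transition state is early in both paths. We take the meta branch to begin with. C7-C3 stands at 19% of its change in bond order at the meta transition state, and C8-C6 stands at 20% of its change in bond order. At the meta transition state, C8-C6 and C7-C3 are about equally far along. On the para branch, C8-C3 stands at 27% of its change in bond order at the para transition state, and C7-C6 stands at 13% of its change in bond order.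

Now we turn to the two alkyne carbons. We read a charge of -0.09 e on C3 at the meta transition state and a charge of 0.02 e on C6. Over on the other branch we read a charge of -0.08 e on C3 at the para transition state and a charge of 0.02 e on C6. The diene ends are next: the two paths are about the same in the charge on C7 and the charge on C8, all at the transition state.

At the end of each branch stand the two products, `O=[N+]([O-])C1=C(C(F)(F)F)CC=C(c2ccc(F)cc2)C1` and `O=[N+]([O-])C1=C(C(F)(F)F)CC(c2ccc(F)cc2)=CC1`. The reaction energy in electronic energy between the separate, relaxed molecules of the two sides at ωB97M-V/def2-TZVP//B3LYP-D3(BJ)/def2-SVP in the gas phase on the para path, -87.2 kcal/mol, and that on the meta path, -87.3 kcal/mol, are about the same. We close on a second look at the two barriers: the barrier in electronic energy above the separated molecules at B3LYP-D3(BJ)/def2-SVP in the gas phase on the para path, 0.5 kcal/mol, and that on the meta path, 0.1 kcal/mol, are about the same.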